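I start with what the forecaster could see: the two drawn structures, the list of bonds that change, the level and the medium. It saw no number. I put myself in the same seat and look at the drawing.

Partner A is `C[N:4]=[N+:1]=[N-:2]`, which bears N1, N2 and N4, and partner B is `CC(=O)O[CH:7]=[C:5](C)C`, which bears C5 and C7. The whole step is `C[N:4]=[N+:1]=[N-:2].CC(=O)O[CH:7]=[C:5](C)C>>CC(=O)O[C@H:7]1[N:2]=[N:1][N:4](C)[C:5]1(C)C`. Two bonds form, N4-C5 and N2-C7. The product is a ring of five atoms as drawn. N4 carries a methyl group. C5 carries two methyl groups. C7 carries the acetoxy group and one hydrogen. That is all the drawing tells me.

Now the forecast. The forecaster reasoned that both new bonds would form in one transition state. It thought that the terminal nitrogen would pair naturally with the carbon remote from the oxygen, and that the path asked about does the opposite. The forecaster judged this pairing to be the mismatched one. It also expected the methyl on N4 to press against the two methyls on C5. Both effects should raise the barrier, in the forecaster's view, above that of a plain addition of this kind. The forecaster expected N2-C7 to be the shorter contact, since it thought the terminal nitrogen the more open and reactive end. The N4-C5 contact should then stay noticeably longer. The forecaster argued that both bonds would still be far from their final lengths and that the alkene would be only partly pyramidalised. It concluded that the transition state would be central.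

I move to the calculation and commit to geometry as my starting question. How long is the contact at the methylated nitrogen? The optimised saddle point has an N4-C5 distance of 2.19 Å at the transition state. On that contact: the forecast of 2.38 Å for N4-C5 is 0.19 Å longer than the calculated value. Next the other contact. There I find an N2-C7 distance of 2.12 Å. The forecast of 2.12 Å for N2-C7 is exactly the calculated value and counts as a hit.

I also check the vibration that carries the system over. The saddle point has a single imaginary frequency of 412i cm-1.

Now the energy. A convention is needed before anything else: what follows is enthalpy at ωB97M-V/def2-TZVP on geometries from B3LYP-D3(BJ)/def2-SVP in the gas phase wherever nothing else is named, with each barrier counted from the separated molecules. What does bending each partner cost, and what comes back? In the calculation, the 22.8 kcal/mol of electronic energy to distort partner A, the 10.2 kcal/mol of electronic energy to distort partner B and the electronic interaction energy of -16.7 kcal/mol between them add up to the barrier of 16.3 kcal/mol in electronic energy above the separated molecules at B3LYP-D3(BJ)/def2-SVP in the gas phase. Then the quantity that was asked for. The climb comes out as a barrier in enthalpy above the separated molecules at ωB97M-V/def2-TZVP//B3LYP-D3(BJ)/def2-SVP in the gas phase that comes to 22.6 kcal/mol. As for the height, the blind forecast of 23.5 kcal/mol for the barrier in enthalpy above the separated molecules at ωB97M-V/def2-TZVP//B3LYP-D3(BJ)/def2-SVP in the gas phase lies 0.9 kcal/mol over the calculated value and counts as a hit.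

One question is left: how far have the bonds come at the saddle point? A word on the measures: the bond orders are of Wiberg's kind, in the IAO basis and the charges are IAO charges, at B3LYP-D3(BJ)/def2-SVP. I take the bonds one at a time. N4-C5 has covered 32% of the way to its product bond order at the transition state. N2-C7 has covered 36% of the way to its product bond order. Over the pair, the two forming bonds have made 34% of their change in bond order on average. Regarding the place of the saddle point on the path, the blind forecast that the transition state would be central does not hold: the transition state is early.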